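The bonds to make and break stand in `C[CH2:4]/[N+:9]([O-:5])=[N:2]\O>>C[CH2:4][O:5]/[N:9]=[N:2]/O`: C4-O5 forms and C4-N9 breaks. This step is classed by the bonds that change in it: a carbon-oxygen bond forms and a carbon-nitrogen bond breaks; the other members are steps that start from one molecule, taken from a public data set and computed anew, that share this pattern. The sorting looks at the changing bonds and at which of them share an atom, at nothing beyond in the molecule; the members hold up to 10 non-hydrogen atoms.

The reactant is a small open chain built around two nitrogens, N9 and N2, drawn with a double bond between them. N9 carries the formal positive charge and has three neighbours: N2, the methylene carbon C4 of an ethyl group, and O5. That oxygen is bonded to N9 alone and carries the formal negative charge. N2 bears a hydroxyl group. C4 bears a methyl group and two hydrogens. Reactant and product hold the same atoms, so this is a rearrangement of one molecule, with nothing added and nothing lost. C4 and O5 are both attached to N9 in the reactant, so the ethyl group has to shift from a nitrogen onto the oxygen attached to that same nitrogen. At the saddle point, C4, O5 and N9 form a three-membered ring, and N2 lies outside it. New in the product is an ethoxy group on N9: O5 now bears the ethyl group, N9 has two neighbours, O5 and N2, and neither atom carries a formal charge.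

Both barriers are electronic energies in the gas phase, counted from the minimum at the reactant end of the path, on geometries from B3LYP-D3(BJ)/def2-SVP. This step's barrier reads 67.2 kcal/mol at B3LYP-D3(BJ)/def2-SVP and 64.4 kcal/mol at ωB97M-V/def2-TZVP, a move by -2.8 kcal/mol. The 145 steps of its class computed alike show +0.6 kcal/mol in the median for that change, eight of ten between -2.4 kcal/mol and +2.8 kcal/mol: this step lies under the lower end of that span. The class's median move, +0.6 kcal/mol, is smaller than the allowance, so it is the allowance that counts; for a next step of this class computed alike, add the class's median to its barrier at B3LYP-D3(BJ)/def2-SVP and allow 3.0 kcal/mol either way for the barrier at ωB97M-V/def2-TZVP: in the class itself that held for eight of ten or more of the steps. With nothing added this step's barriers at B3LYP-D3(BJ)/def2-SVP and at ωB97M-V/def2-TZVP lie 2.8 kcal/mol apart; once the median is added the distance is 3.4 kcal/mol (the sum: 67.8 kcal/mol): outside the allowance; here the barrier at B3LYP-D3(BJ)/def2-SVP taken as it is lies nearer than the sum. This step belongs to the 145 steps counted.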